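Study notes, one change. Drawn reaction, trifluoromethyl member: `C[C:9](C(F)(F)F)=[CH2:4].N#Cc1cccc([C:7](=[O:5])[O:8][OH:6])c1>>C[C@:9]1(C(F)(F)F)[CH2:4][O:6]1.N#Cc1cccc([C:7]([OH:5])=[O:8])c1`. The alkene `[CH2:4]=[C:9](C)C(F)(F)F` has a bare methylene end, C4, and an inner carbon, C9, that carries a methyl group and the trifluoromethyl group. The chloro member starts from `[CH2:4]=[C:9](C)Cl`, the same skeleton with chlorine in that place on C9. The other partner in both is the peroxy acid `N#Cc1cccc([C:7](=[O:5])[O:8][OH:6])c1`. The varied group sits directly on C9, an atom that gains a bond. Three bonds form, C4-O6, C9-O6 and H6-O5, and two break, O6-H6 and O6-O8. The product `C[C@]1(C(F)(F)F)CO1` has a three-membered ring.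

The forecaster reasoned that the double bond would act as the nucleophile toward O6. It reasoned that groups pulling electron density from the double bond would raise the barrier. The forecaster thought chlorine would pull inductively but give some lone-pair density back. It judged that the trifluoromethyl group would withdraw more severely, with no lone pair to return. The forecaster expected the chloro member to have the lower barrier, and it expected a noticeable gap to the trifluoromethyl member.

Energies are given in electronic energy at ωB97M-V/def2-TZVP//B3LYP-D3(BJ)/def2-SVP in the gas phase, unless something else is named, and a barrier is counted from the separated molecules. On the ordering of the two barriers, the blind forecast that the chloro member would have the lower barrier holds: the barrier in electronic energy above the separated molecules at ωB97M-V/def2-TZVP//B3LYP-D3(BJ)/def2-SVP in the gas phase for the trifluoromethyl member, 24.3 kcal/mol, is higher than that for the chloro member, 23.2 kcal/mol. The blind forecast of 3.0 kcal/mol for the gap by which the chloro member would lie below the other, both barriers taken in electronic energy above the separated molecules at ωB97M-V/def2-TZVP//B3LYP-D3(BJ)/def2-SVP in the gas phase, came out 1.9 kcal/mol too large, which counts as a hit. In the calculation, the barrier in electronic energy above the separated molecules at ωB97M-V/def2-TZVP//B3LYP-D3(BJ)/def2-SVP in the gas phase of the trifluoromethyl member lies 1.1 kcal/mol above that of the chloro member. A second energy for the same two structures: the barrier in electronic energy above the separated molecules at B3LYP-D3(BJ)/def2-SVP in the gas phase for the chloro member, 12.2 kcal/mol, is lower than that for the trifluoromethyl member, 13.3 kcal/mol.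

Now the transition states. By bond order is meant the Wiberg bond order in the IAO basis, at B3LYP-D3(BJ)/def2-SVP. The varied group stands on C9. The bond to ask about is C9-O6. C9-O6 at the transition state of the chloro member, 2.27 Å, is longer than that bond at the transition state of the trifluoromethyl member, 2.05 Å. At the methylene end the bond is C4-O6. C4-O6 at the transition state of the trifluoromethyl member, 2.04 Å, is longer than that bond at the transition state of the chloro member, 1.96 Å. Now the two carbon-oxygen distances inside each member. C4-O6 at the transition state of the chloro member, 1.96 Å, is shorter than C9-O6, 2.27 Å, and at the transition state of the chloro member, C9-O6 is less advanced than C4-O6. C4-O6 at the transition state of the trifluoromethyl member, 2.04 Å, and C9-O6, 2.05 Å, are about the same, and C4-O6 and C9-O6 are about equally far along at the transition state of the trifluoromethyl member.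

The moving hydrogen H6 is the next question, on its way from O6 to O5. H6-O5 at the transition state of the chloro member, 1.64 Å, is longer than that bond at the transition state of the trifluoromethyl member, 1.58 Å. O6-H6 at the transition state of the chloro member, 1.01 Å, is shorter than H6-O5, 1.64 Å, and H6-O5 at the transition state of the trifluoromethyl member, 1.58 Å, is longer than O6-H6, 1.02 Å. The peroxide bond O6-O8 remains to check. At the transition state of the chloro member, H6-O5 is less advanced than O6-O8, and O6-O8 is further along than H6-O5 at the transition state of the trifluoromethyl member. The two members are about the same in the O6-H6 distance, the O6-O8 distance and the mean share of their change in bond order that the several forming and breaking bonds have made, all at the transition state.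

How evenly do the bonds change across the step? The synchronicity at the transition state of the trifluoromethyl member, 0.75, is larger than that at the transition state of the chloro member, 0.66. Position on the path: the transition state is early in both members. At the end of the step, the reaction energy in electronic energy between the separate, relaxed molecules of the two sides at ωB97M-V/def2-TZVP//B3LYP-D3(BJ)/def2-SVP in the gas phase for the chloro member, -51.7 kcal/mol, and that for the trifluoromethyl member, -51.2 kcal/mol, are about the same.

Does the C9-O6 distance at the transition state go along with the barrier in this pair?

In this pair the lower barrier in electronic energy above the separated molecules at ωB97M-V/def2-TZVP//B3LYP-D3(BJ)/def2-SVP in the gas phase goes with the longer C9-O6 distance at the transition state.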